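What does this step do to its atoms, and how high is its barrier?

Begin with the groups that sit on and next to the reacting atoms, as drawn here: `FC(F)(F)/[C:9](=[CH:5]/[C:2](c1ccccn1)=[O:7])[O:6][SiH3:4]>>FC(F)(F)[C:9](/[CH:5]=[C:2](/c1ccccn1)[O:7][SiH3:4])=[O:6]`. The step drawn here, read from left to right, is a 1,5-shift of a silyl group between the two oxygens of a silyl enol ether of a 1,3-dicarbonyl compound.

In the reactant, C9 carries the trifluoromethyl group, a single bond to O6 and a double bond to C5. O6 links C9 to Si4, and Si4 bears three hydrogens. C5 carries one hydrogen and is bonded to both C9 and C2. C2 carries a double bond to the carbonyl oxygen O7, and it also carries a pyridine ring, attached through the ring carbon next to the ring nitrogen. That ring has six members, five carbons and one nitrogen, and none of its bonds stands among those that change. The atoms that matter form an open chain of five, running O6, C9, C5, C2, O7, with an oxygen at each end and the silyl group on O6.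

Now the changes. The O6-Si4 bond breaks, and the O7-Si4 bond forms. Along the chain, C9-O6 rises to a double bond, C5-C9 drops to a single bond, C2-C5 rises to a double bond, and O7-C2 drops to a single bond.

New in the product are a ketone at C9, which now bears the trifluoromethyl group, and a silylated oxygen on C2, which now bears the pyridine ring and a double bond to C5.

On geometries from B3LYP-D3(BJ)/def2-SVP throughout: electronic energies in the gas phase, with barriers from the reactant at its lowest located minimum. Between B3LYP-D3(BJ)/def2-SVP and B3LYP-D3(BJ)/def2-TZVP this step's barrier moves by +0.4 kcal/mol: from 6.6 kcal/mol to 7.0 kcal/mol. The 100 steps of its class computed alike show +0.7 kcal/mol in the median for that change, eight of ten between +0.2 kcal/mol and +1.4 kcal/mol: this step lies inside that span. Add the class's median to a barrier at B3LYP-D3(BJ)/def2-SVP: in eight of ten or more of these steps the sum lay within 0.7 kcal/mol of the barrier at B3LYP-D3(BJ)/def2-TZVP; on a next step of the class allow for as much. For this step too the sum came within the allowance: 7.3 kcal/mol, 0.3 kcal/mol from its barrier at B3LYP-D3(BJ)/def2-TZVP; without the median added the miss is 0.4 kcal/mol; this step is one of the 100 steps counted.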